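Here is the step on the board, and we begin with its bonds: `CC(C)(C)[C+]([CH:1]=[CH2:8])[C:2](F)=[CH2:6]>>CC(C)(C)C1=[C:2](F)[CH2:6][CH2:8][CH+:1]1`. One bond has to be made, C8-C6, and nothing is drawn as breaking. What about the two double bonds? C8-C1 drops to a single bond, and C2-C6 drops to a single bond, while the bond between C2 and the carbon bearing the tert-butyl group rises to a double bond.

Now look at what sits around those atoms. C8 and C6 are both methylene ends, and these are the two atoms that have to meet. The carbon bearing the tert-butyl group is joined to both C1 and C2, and it carries the formal positive charge in the reactant. Fluorine sits on C2, right next to C6. Count round the product and you find a ring of five carbons, with the formal positive charge on C1.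

The step drawn here, read from left to right, is a 4 pi electrocyclic ring closure of a pentadienyl cation.

That leaves you with three questions. How close have the two methylene ends come at the transition state? How much bonding have they gained there, and what has happened to the two double bonds? How high is the climb?

Take the geometry to begin with. The calculation locates a saddle point with a single imaginary frequency of 353i cm-1. There you find C8-C6 measuring 2.34 Å at the transition state, against C8-C6 measuring 1.53 Å at the product end of the path.

What about the bonding? For everything on bond orders and charges from here on, the charges are IAO charges and the bond orders are of Wiberg's kind, in the IAO basis, at B3LYP-D3(BJ)/def2-SVP. The saddle point has C8-C6 with a bond order of 0.34 at the transition state, C8-C1 with a bond order of 1.47 and C2-C6 with a bond order of 1.47. C8-C6 has covered 28% of the way to its product bond order. So where does this point lie on the way from reactant to product? This is an early transition state. The path has a single stage.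

Do the two methylene ends change in charge on the way up? The structures show -0.13 e on C8 at the reactant end of the path and -0.14 e on C8 at the transition state. The partner end carries -0.19 e on C6 at the reactant end of the path and -0.21 e on C6 at the transition state.

Now you can turn to the energies. Unless something else is named, an energy here is a free energy (harmonic, 1 M) at ωB97M-V/def2-TZVP on geometries from B3LYP-D3(BJ)/def2-SVP in the gas phase, and a barrier is counted from the minimum at the reactant end of the path. How high is the climb, then? The reactant faces a barrier in free energy (harmonic, 1 M) above the minimum at the reactant end of the path at ωB97M-V/def2-TZVP//B3LYP-D3(BJ)/def2-SVP in the gas phase that comes to 5.4 kcal/mol. And where does the step end? The path closes with a -32.3 kcal/mol reaction energy in free energy (harmonic, 1 M) between the minima at the two ends of the path at ωB97M-V/def2-TZVP//B3LYP-D3(BJ)/def2-SVP in the gas phase.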